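I read the two drawings before anything else. The methyl member is `N[C:6](N)=[NH:5].C[C:7](C)=[CH2:9]>>C[C:7]1(C)[NH:5][C:6](N)(N)[CH2:9]1`. The hydrogen member is `N[C:6](N)=[NH:5].C[CH:7]=[CH2:9]>>C[C@H:7]1[NH:5][C:6](N)(N)[CH2:9]1`. The guanidine `[NH:5]=[C:6](N)N` is common to both. Its carbon C6 bears two amino groups and a double bond to N5. The alkene has a plain methylene end, C9, in both members. C7 is the other alkene carbon. In the methyl member C7 bears two methyl groups. In the hydrogen member C7 bears one methyl group and one hydrogen. The varied group sits directly on an atom that gets a new bond.

I list the bonds. C9-C6 forms. C7-N5 forms. C7-C9 drops to a single bond. C6-N5 drops to a single bond. The four reacting atoms make a ring of four.

What would one say from the drawings alone? The forecaster reasoned that the two new bonds could not form evenly. It pictured C6 reaching toward the exposed C9 while the bond from N5 to C7 stayed long. The forecaster inferred that C7 would carry positive character at the saddle point. It reasoned that two methyl groups would spread that charge better than one. It argued that the doubly methylated alkene would also give electrons to C6 more readily. The forecaster thought that the extra methyl group would cost something as the small ring closes, and it judged that the electronic gain would outweigh this cost. It concluded that the methyl member should have the lower barrier, by a margin it put a number on.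

I need energies now. Their convention: barriers are counted from the separate reactants, each as the data set optimised it on its own; unless something else is named they are given in electronic energy, in the gas phase, at B3LYP-D3/TZVP. The energies are the RGD1 data set's own, at B3LYP-D3/TZVP; the set assigned each saddle point to its reaction with a trained classifier and reports no path followed from any of them at a DFT level; bond orders and charges are ours, at B3LYP-D3(BJ)/def2-SVP on the data set's geometries. The calculation gives the comparison I want: the barrier in electronic energy at B3LYP-D3/TZVP in the gas phase (above the separate reactants, each as the data set optimised it on its own) of the methyl member lies 1.8 kcal/mol above that of the hydrogen member. On which member lies where: the blind forecast that the methyl member would have the lower barrier does not hold: the barrier in electronic energy at B3LYP-D3/TZVP in the gas phase (above the separate reactants, each as the data set optimised it on its own) for the methyl member, 57.2 kcal/mol, is higher than that for the hydrogen member, 55.4 kcal/mol. On the size of the gap: the blind forecast of 2.5 kcal/mol for the gap by which the methyl member would lie below the other, both barriers taken in electronic energy at B3LYP-D3/TZVP in the gas phase (above the separate reactants, each as the data set optimised it on its own), came out 4.3 kcal/mol too large.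

I turn to the products. The calculation finds that the reaction energy in electronic energy at B3LYP-D3/TZVP in the gas phase (between the molecules of the two sides, each as the data set optimised it on its own) for the hydrogen member, 5.6 kcal/mol, and that for the methyl member, 6.1 kcal/mol, are about the same.

Now the two saddle points, and a note before any word on progress: the bond orders are of Wiberg's kind, in the IAO basis, at B3LYP-D3(BJ)/def2-SVP on the data set's geometries. The varied group sits on C7. I ask about C7-N5. The calculation finds that C7-N5 at the transition state of the methyl member, 1.67 Å, is longer than that bond at the transition state of the hydrogen member, 1.60 Å. I check each member on its own. In the one, C7-N5 is further along than C9-C6 at the transition state of the methyl member. In the other, C7-N5 is further along than C9-C6 at the transition state of the hydrogen member. On position, the transition state is central in both members. On the overall measures, the two members are about the same in the mean share of their change in bond order that the two forming bonds have made and the synchronicity, all at the transition state.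

That leaves the carbon-carbon contact at the methylene end. The calculation finds that C9-C6 at the transition state of the methyl member, 2.51 Å, is shorter than that bond at the transition state of the hydrogen member, 2.59 Å. The blind forecast that C9-C6 would lead while C7-N5 stayed long does not hold in either member. Does the C9-C6 distance at the transition state go along with the barrier here? In this pair the lower barrier in electronic energy at B3LYP-D3/TZVP in the gas phase goes with the longer C9-C6 distance at the transition state.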